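The ring of atoms in which the bonds change has five members at the saddle point of `COC(=O)[C:5](C)=[N+:6]=[N-:3].c1cncc(C[C:1]#[CH:8])c1>>COC(=O)[C@@:5]1(C)[N:6]=[N:3][CH:8]=[C:1]1Cc1cccnc1`: C5, N6 and N3 of the diazo compound, C1 and C8 of the alkyne. As drawn, from left to right, this step is a 1,3-dipolar cycloaddition of a diazo compound to an alkyne. In the drawn diazo compound, C5 bears a methyl group and the ester group and is double-bonded to N6, while N3 is the terminal nitrogen. In the alkyne, C8 is the terminal carbon with its hydrogen, and C1 carries the methylene group that leads to the pyridine ring. Two new bonds form, C5-C1 and N3-C8. C5-N6 drops to a single bond, and the triple bond C1-C8 becomes a double bond. The drawn product is a five-membered ring of C5, N6, N3, C8 and C1, with the methyl and ester groups both on C5. The saddle point and the minima on both sides were optimised at B3LYP-D3(BJ)/def2-SVP, in the gas phase. How high is the barrier at that level, and what is the energy of the whole step? How far do these numbers differ when other levels are applied to the same structures? What follows is electronic energy at B3LYP-D3(BJ)/def2-SVP in the gas phase, with each barrier counted from the separated molecules, wherever nothing else is named. The step faces a 10.8 kcal/mol barrier above the separated molecules, in electronic energy at B3LYP-D3(BJ)/def2-SVP in the gas phase. For the whole step, the calculation arrives at a reaction energy that comes to -50.8 kcal/mol between the separate, relaxed molecules of the two sides, in electronic energy at B3LYP-D3(BJ)/def2-SVP in the gas phase. Each further level is a single point on the structures optimised above. First comes B3LYP/def2-SVP. With it the step faces a 23.3 kcal/mol barrier above the separated molecules, in electronic energy at B3LYP/def2-SVP//B3LYP-D3(BJ)/def2-SVP in the gas phase. The two sides are then separated by a reaction energy that comes to -38.0 kcal/mol between the separate, relaxed molecules of the two sides, in electronic energy at B3LYP/def2-SVP//B3LYP-D3(BJ)/def2-SVP in the gas phase. In electronic energy in the gas phase, the change from B3LYP-D3(BJ)/def2-SVP to B3LYP/def2-SVP//B3LYP-D3(BJ)/def2-SVP raises the barrier, counted from the separated molecules, by 12.5 kcal/mol. Another basis set enters with B3LYP-D3(BJ)/def2-TZVP. Here the step has a 15.6 kcal/mol barrier above the separated molecules, in electronic energy at B3LYP-D3(BJ)/def2-TZVP//B3LYP-D3(BJ)/def2-SVP in the gas phase. The two sides now show a reaction energy that comes to -43.2 kcal/mol between the separate, relaxed molecules of the two sides, in electronic energy at B3LYP-D3(BJ)/def2-TZVP//B3LYP-D3(BJ)/def2-SVP in the gas phase. In electronic energy in the gas phase, the change from B3LYP-D3(BJ)/def2-SVP to B3LYP-D3(BJ)/def2-TZVP//B3LYP-D3(BJ)/def2-SVP raises the barrier, counted from the separated molecules, by 4.8 kcal/mol. Two further levels remain. The first of these yields an 11.0 kcal/mol barrier above the separated molecules, in electronic energy at PBE0-D3(BJ)/def2-SVP//B3LYP-D3(BJ)/def2-SVP in the gas phase. For the two sides it yields a reaction energy that comes to -58.3 kcal/mol between the separate, relaxed molecules of the two sides, in electronic energy at PBE0-D3(BJ)/def2-SVP//B3LYP-D3(BJ)/def2-SVP in the gas phase. In electronic energy in the gas phase, the change from B3LYP-D3(BJ)/def2-SVP to PBE0-D3(BJ)/def2-SVP//B3LYP-D3(BJ)/def2-SVP moves the barrier, counted from the separated molecules, by 0.2 kcal/mol: the two values count as about the same. The second yields a 14.7 kcal/mol barrier above the separated molecules, in electronic energy at ωB97X-D/def2-SVP//B3LYP-D3(BJ)/def2-SVP in the gas phase. Its figure for the two sides is a reaction energy that comes to -56.5 kcal/mol between the separate, relaxed molecules of the two sides, in electronic energy at ωB97X-D/def2-SVP//B3LYP-D3(BJ)/def2-SVP in the gas phase. In electronic energy in the gas phase, the change from B3LYP-D3(BJ)/def2-SVP to ωB97X-D/def2-SVP//B3LYP-D3(BJ)/def2-SVP raises the barrier, counted from the separated molecules, by 3.9 kcal/mol. Outside that comparison, ωB97M-V/def2-TZVP, which benchmarks usually find more accurate, gives this step a barrier of 16.4 kcal/mol and a reaction energy of -52.1 kcal/mol on the same geometries.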